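`CC[N:2]=[N+:9]=[N-:4].C[C:7](C(=O)C(F)(F)F)=[CH2:8]`

I start with what sits on the reacting atoms. N2 carries an ethyl group. N9 is the middle nitrogen, with a formal plus charge, and N4 is the end nitrogen, with a formal minus charge. On the other partner, C8 is a bare methylene end. C7 carries a methyl group and a carbonyl group, and that carbonyl bears a trifluoromethyl group. Here is the step as drawn: `CC[N:2]=[N+:9]=[N-:4].C[C:7](C(=O)C(F)(F)F)=[CH2:8]>>CC[N:2]1[N:9]=[N:4][C@:7](C)(C(=O)C(F)(F)F)[CH2:8]1`. As drawn, from left to right, this step is a 1,3-dipolar cycloaddition of an azide to an alkene.

Two bonds form, N2-C8 and N4-C7. C8-C7 drops to a single bond, and so does N2-N9. That closes a ring of five atoms: N2, N9, N4, C7 and C8. In the transition state, the ketone's carbonyl group is s-trans to the reacting C8-C7 double bond.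

What height and what balance would one expect from the structures alone? The forecaster reasoned that the electron-poor ketone should speed the addition. It thought the methyl group at the new quaternary centre would add hindrance. The barrier should then lie somewhat below that of a plain alkyl azide with an alkene. The forecaster reasoned that two pi bonds would be traded for two sigma bonds. Lost conjugation between alkene and ketone should cost a little. It expected a clearly downhill step all the same.

Now the height. What follows is electronic energy at ωB97M-V/def2-TZVP on geometries from B3LYP-D3(BJ)/def2-SVP in the gas phase wherever nothing else is named, with each barrier counted from the separated molecules. The calculation finds a barrier of 14.4 kcal/mol in electronic energy above the separated molecules at ωB97M-V/def2-TZVP//B3LYP-D3(BJ)/def2-SVP in the gas phase. The blind forecast of 18.5 kcal/mol for the barrier in electronic energy above the separated molecules at ωB97M-V/def2-TZVP//B3LYP-D3(BJ)/def2-SVP in the gas phase was 4.1 kcal/mol too high.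

Next I change the kind of energy, one term at a time. Zero-point energy brings a barrier of 15.5 kcal/mol in electronic energy with zero-point energy above the separated molecules at ωB97M-V/def2-TZVP//B3LYP-D3(BJ)/def2-SVP in the gas phase. Enthalpy gives a barrier of 15.0 kcal/mol in enthalpy above the separated molecules at ωB97M-V/def2-TZVP//B3LYP-D3(BJ)/def2-SVP in the gas phase. Next comes the quantity that governs the rate, the gap between the saddle point and the starting state once thermal motion is counted. I write down a barrier of 28.9 kcal/mol in free energy (harmonic, 1 atm) above the separated molecules at ωB97M-V/def2-TZVP//B3LYP-D3(BJ)/def2-SVP in the gas phase. Switching the low modes to Grimme's treatment, I have a barrier of 29.2 kcal/mol in free energy (low modes after Grimme, 1 atm) above the separated molecules at ωB97M-V/def2-TZVP//B3LYP-D3(BJ)/def2-SVP in the gas phase. Now the standard state. With harmonic modes I note a barrier of 27.0 kcal/mol in free energy (harmonic, 1 M) above the separated molecules at ωB97M-V/def2-TZVP//B3LYP-D3(BJ)/def2-SVP in the gas phase. With Grimme's low modes I note a barrier of 27.3 kcal/mol in free energy (low modes after Grimme, 1 M) above the separated molecules at ωB97M-V/def2-TZVP//B3LYP-D3(BJ)/def2-SVP in the gas phase.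

Now the zero. Everything so far counts from the separated molecules. The two partners also form a complex, the minimum at the reactant end of the path. From that minimum I get a barrier of 18.9 kcal/mol in electronic energy above the complex of the two partners at ωB97M-V/def2-TZVP//B3LYP-D3(BJ)/def2-SVP in the gas phase. For the free energy I get a barrier of 20.9 kcal/mol in free energy (low modes after Grimme, 1 M) above the complex of the two partners at ωB97M-V/def2-TZVP//B3LYP-D3(BJ)/def2-SVP in the gas phase.

Where does the step lead? The path closes with a -22.5 kcal/mol reaction energy in electronic energy between the minima at the two ends of the path at ωB97M-V/def2-TZVP//B3LYP-D3(BJ)/def2-SVP in the gas phase. The overall balance stands at a -26.9 kcal/mol reaction energy in electronic energy between the separate, relaxed molecules of the two sides at ωB97M-V/def2-TZVP//B3LYP-D3(BJ)/def2-SVP in the gas phase. The blind forecast of -31.0 kcal/mol for the reaction energy in electronic energy between the separate, relaxed molecules of the two sides at ωB97M-V/def2-TZVP//B3LYP-D3(BJ)/def2-SVP in the gas phase was 4.1 kcal/mol too low.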